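`C=C[C:9]#[N+:3][O-:7].O=C1C=CC(=O)[CH:2]=[C:1]1F`

Two bonds have to be made: C9-C1 forms and O7-C2 forms. The carbon C9 and the oxygen O7 are the two ends of `C=C[C:9]#[N+:3][O-:7]`, with N3 between them. C1 and C2 are neighbours in the six-membered ring of `O=C1C=CC(=O)[CH:2]=[C:1]1F`, and C1 carries the fluorine. In the same step C9-N3 drops to a double bond and C1-C2 drops to a single bond. The outcome is `C=C[C:9]1=[N:3][O:7][C@@H:2]2C(=O)C=CC(=O)[C@:1]12F`, and at the transition state the reacting atoms form a ring of five atoms.

How high is the saddle point of this ring closure, and from where is its height to be counted? An energy needs a convention, which is stated once: the level is ωB97M-V/def2-TZVP//B3LYP-D3(BJ)/def2-SVP in the gas phase and the energies are given in electronic energy, unless something else is named; a barrier is counted from the separated molecules.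

What is the height under that convention? For the closure of the ring the computed result is a 13.3 kcal/mol barrier in electronic energy above the separated molecules at ωB97M-V/def2-TZVP//B3LYP-D3(BJ)/def2-SVP in the gas phase.

What if the two molecules are already in contact when the count begins? The same saddle point then stands as a 20.3 kcal/mol barrier in electronic energy above the complex of the two partners at ωB97M-V/def2-TZVP//B3LYP-D3(BJ)/def2-SVP in the gas phase.

How far apart do the two starting points lie at the level that gave the geometries? There, counted from the complex of the two partners the barrier in electronic energy at B3LYP-D3(BJ)/def2-SVP in the gas phase is 9.7 kcal/mol higher than counted from the separated molecules. The depth of the complex is no sharp number here: in a double-zeta basis close partners borrow each other's basis functions, and that lowers both the complex and the transition state by a few kcal/mol against the separated molecules.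

What do other levels make of the same geometries? Set side by side, keeping the structures of the saddle point and of the minima on both sides as B3LYP-D3(BJ)/def2-SVP gave them, the barrier in electronic energy above the separated molecules in the gas phase is 8.5 kcal/mol at B3LYP-D3(BJ)/def2-SVP, 7.1 kcal/mol at B3LYP-D3(BJ)/6-31G(d), 8.4 kcal/mol at PBE0-D3(BJ)/def2-SVP, 12.3 kcal/mol at ωB97X-D/def2-SVP and 13.3 kcal/mol at ωB97M-V/def2-TZVP.

How does each of them stand against the level of the geometry itself? With the other basis set, going from B3LYP-D3(BJ)/def2-SVP to B3LYP-D3(BJ)/6-31G(d)//B3LYP-D3(BJ)/def2-SVP, in electronic energy in the gas phase, lowers the barrier, counted from the separated molecules, by 1.3 kcal/mol. With a change of functional, going from B3LYP-D3(BJ)/def2-SVP to PBE0-D3(BJ)/def2-SVP//B3LYP-D3(BJ)/def2-SVP, in electronic energy in the gas phase, moves the barrier, counted from the separated molecules, by 0.1 kcal/mol, which counts as about the same. With the third alternative, going from B3LYP-D3(BJ)/def2-SVP to ωB97X-D/def2-SVP//B3LYP-D3(BJ)/def2-SVP, in electronic energy in the gas phase, raises the barrier, counted from the separated molecules, by 3.9 kcal/mol.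

What does a surrounding medium do to the number? Two solvents are at hand, each described by two continuum models. To begin, going from the gas phase to a conductor-like polarizable continuum model of toluene at B3LYP-D3(BJ)/def2-SVP, in electronic energy, raises the barrier, counted from the separated molecules, by 1.1 kcal/mol. Next, going from the gas phase to the SMD (solvation model based on density) continuum model of toluene at B3LYP-D3(BJ)/def2-SVP, in electronic energy, raises the barrier, counted from the separated molecules, by 2.3 kcal/mol.

And the second solvent, under the same two models? For one model, going from the gas phase to a conductor-like polarizable continuum model of acetonitrile at B3LYP-D3(BJ)/def2-SVP, in electronic energy, raises the barrier, counted from the separated molecules, by 2.1 kcal/mol. For the other model, going from the gas phase to the SMD (solvation model based on density) continuum model of acetonitrile at B3LYP-D3(BJ)/def2-SVP, in electronic energy, raises the barrier, counted from the separated molecules, by 2.4 kcal/mol.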